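Look at the molecule with me before any number comes in. The reactant is `[H]/N=[C-:3]/[CH:8]=[CH:6]\[N+:7](=[CH2:1])[CH3:9]`. Start at N7: it carries a formal positive charge and three partners, namely the methylene carbon C1 through a double bond, the methyl carbon C9, and the vinyl carbon C6. From C6 a drawn double bond runs to C8, and C8 is joined to C3. What is C3? It is a carbon with a formal negative charge, doubly bonded to a nitrogen that bears one hydrogen. Plus and minus sit in the same chain, with C6 and C8 between them.

Now the product, `[H]/N=[C:3](/[CH:8]=[CH:6]\[N:7]=[CH2:1])[CH3:9]`. Where has the methyl group gone? It stands on C3, and both formal charges have vanished. The bookkeeping is short: C9-C3 forms and C9-N7 breaks. The methyl carbon changes hands from nitrogen to carbon, and the rest of the chain is drawn with the same connections as in the reactant.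

That leaves you with questions that the drawing cannot settle. Does the methyl group let go of nitrogen and take hold of carbon at once, or one after the other? Where on the way does the transition state lie? How high is the climb?

Two conventions, and then we walk. For the bonds, by bond order is meant the Wiberg bond order in the IAO basis, by charge the IAO charge. For the energies, energies are given in electronic energy at B3LYP-D3(BJ)/def2-SVP in the gas phase, unless something else is named, and a barrier is counted from the minimum at the reactant end of the path.

Begin near the reactant end and keep your eye on the methyl carbon and its two partners: 3% into the stretch of the path in which the bonds change, the electronic energy at B3LYP-D3(BJ)/def2-SVP in the gas phase stands at 16.7 kcal/mol above the minimum at the reactant end of the path; C9-C3 is 2.66 Å long (bond order 0.03), C9-N7 is 1.67 Å long (0.87).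

Next, go to the top of the path and ask again how C9 stands between nitrogen and carbon. There, 41% into that stretch the energy stands at 38.6 kcal/mol; C9-C3 is 2.41 Å long (bond order 0.27), C9-N7 is 2.10 Å long (0.40). You asked where the saddle point lies, and the transition state lies at 41% of the stretch of the path in which the bonds change. Which of the two bonds has come further at that place? In the computed structure, at the transition state, C9-C3 is less advanced than C9-N7.

How high is that top, then? The path's own answer is a barrier of 38.6 kcal/mol in electronic energy above the minimum at the reactant end of the path at B3LYP-D3(BJ)/def2-SVP in the gas phase. A single-point energy on the same geometries yields a barrier of 41.8 kcal/mol in electronic energy above the minimum at the reactant end of the path at ωB97M-V/def2-TZVP//B3LYP-D3(BJ)/def2-SVP in the gas phase.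

Now walk on toward the product end and look once again at the two distances from C9: 98% into the stretch of the path in which the bonds change, the electronic energy at B3LYP-D3(BJ)/def2-SVP in the gas phase stands at 11.9 kcal/mol below the minimum at the reactant end of the path; C9-C3 is 1.74 Å long (bond order 0.93), C9-N7 is 2.44 Å long (0.03).

One question is still open, the one about sequence. Is the hand-over of the methyl group a matter of both bonds at once? The calculation finds that along the path C9-N7 changes before C9-C3.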